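At the reactant end of the path stand two separate molecules. In `Br[C:9]#[N+:8][O-:5]` a chain of three atoms runs from C9 through N8 to O5: C9 carries bromine and is triply bonded to N8, N8 bears a positive formal charge and O5 a negative one. In `COC(=O)[C:1](C1CC1)=[O:3]` C1 is doubly bonded to O3 and carries two further groups, a cyclopropyl group and an ester group. The step as drawn is `Br[C:9]#[N+:8][O-:5].COC(=O)[C:1](C1CC1)=[O:3]>>COC(=O)[C@@:1]1(C2CC2)[O:5][N:8]=[C:9](Br)[O:3]1`.

As drawn, from left to right, this step is a 1,3-dipolar cycloaddition of a nitrile oxide to a carbonyl group.

The two ends of the chain meet the two atoms of the carbon-oxygen double bond: C9 takes O3 and O5 takes C1, so two new bonds form, C9-O3 and O5-C1. The product `COC(=O)[C@@:1]1(C2CC2)[O:5][N:8]=[C:9](Br)[O:3]1` holds a ring of five atoms, running C1, O5, N8, C9, O3 and back to C1. Bromine stays on C9, and the cyclopropyl and ester groups both stay on C1. O3-C1 drops to a single bond. C9-N8 is drawn triple on the left and double on the right, and O5-N8 is drawn single on both sides. The formal charges on N8 and O5 are gone from the drawing of the product.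

What follows is electronic energy at B3LYP-D3(BJ)/def2-SVP in the gas phase, with each barrier counted from the complex of the two partners, wherever nothing else is named. Charges are IAO charges and bond orders are Wiberg bond orders in the IAO basis.

The pairs of atoms to watch along the path are C9 with O3 and O5 with C1. Once 26% of the stretch of the path in which the bonds change lies behind, the electronic energy at B3LYP-D3(BJ)/def2-SVP in the gas phase has come to 14.4 kcal/mol above the complex of the two partners; C9-O3 measures 2.04 Å (bond order 0.21), O5-C1 measures 2.30 Å (0.17).

Where does the transition state lie? The transition state comes at 36% of the stretch of the path in which the bonds change. How high is it? The calculation gives a barrier of 15.4 kcal/mol in electronic energy above the complex of the two partners at B3LYP-D3(BJ)/def2-SVP in the gas phase. Beside it stands a barrier of 16.3 kcal/mol in electronic energy above the complex of the two partners at ωB97M-V/def2-TZVP//B3LYP-D3(BJ)/def2-SVP in the gas phase.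

Is this transition state early or late? Early or late is judged here by the bond orders: on average the two forming bonds have come 29% of their way at the transition state (early under 40%, late over 60%), which makes it early; the place on the way, in per cent of the stretch, is a second measure. The path runs in one stage. The shape of the transition state is s-trans: the reacting atoms form a ring of five atoms, and the non-reacting carbonyl group on C1 has its oxygen on the side of its bond to C1 away from the double bond O3-C1.

How do C9-O3 and O5-C1 stand beyond the saddle point? Once 76% of the stretch of the path in which the bonds change lies behind, the electronic energy at B3LYP-D3(BJ)/def2-SVP in the gas phase has come to 4.2 kcal/mol below the complex of the two partners; C9-O3 measures 1.45 Å (bond order 0.91), O5-C1 measures 1.87 Å (0.61).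

The point at 76% of that stretch is not the path's end: its energy stands 19.8 kcal/mol above the minimum at the product end of the path. The step has a reaction energy that comes to -24.0 kcal/mol in electronic energy between the minima at the two ends of the path at B3LYP-D3(BJ)/def2-SVP in the gas phase. B3LYP-D3(BJ)/def2-SVP puts this step's reaction energy too high: on the same geometries ωB97M-V/def2-TZVP gives -34.7 kcal/mol.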